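`CC[C@@H:3](C)[c:4]1[n:5][o:7][c:9](=O)[o:1]1>>CC[C@@H:3](C)[N:5]=[C:4]=[O:1].O=[C:9]=[O:7]`

`CCC(=O)[C@H:3](C)[c:4]1[n:5][o:7][c:9](=O)[o:1]1>>CCC(=O)[C@H:3](C)[N:5]=[C:4]=[O:1].O=[C:9]=[O:7]`

One class holds both reactions shown: taken from left to right as drawn, either one is a loss of carbon dioxide from a dioxazolone to an isocyanate (the Lossen type).

The ethyl member and the propanoyl member start from the same five-membered ring, made up of C4, N5, O7, C9 and O1, with a carbonyl oxygen outside the ring on C9. On the left-hand side each reaction has a single molecule, in which C3 hangs on the ring at C4. On the right-hand side each has two molecules. One is the isocyanate, with the chain N5, C4, O1 attached to C3 through N5. The other is carbon dioxide, made up of C9, O7 and the old carbonyl oxygen. The ring is gone.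

As for the bonds, one forms: C3-N5 is the new bond. Three break: C3-C4, N5-O7 and C9-O1. C4-O1 rises to a double bond, and so does O7-C9.

The one group that changes between the members is the one on C3: an ethyl group in the ethyl member, a propanoyl group, attached through its carbonyl carbon, in the propanoyl member. It sits directly on C3, an atom whose bonds change, on the left-hand side and on the right-hand side alike.

One definition serves both members: right-hand side less left-hand side, taken between the separate, relaxed molecules of the two sides; structures are not part of the comparison: reactants and products are the gas-phase ones in both media; only the medium changes; the reaction energies stay electronic and at B3LYP-D3(BJ)/def2-SVP; a difference of 1.0 kcal/mol or less is too close to call; above that, the lower reaction energy is the more negative or less positive one. The ethyl member's reaction energy in the gas phase amounts to -40.4 kcal/mol, the propanoyl member's to -42.3 kcal/mol; the two differ by 1.9 kcal/mol, with the propanoyl member the lower. Taken in a conductor-like polarizable continuum model of toluene, the reaction energy is -39.7 kcal/mol in the ethyl member's case and -42.1 kcal/mol in the propanoyl member's; the two differ by 2.4 kcal/mol, with the propanoyl member the lower. The difference, the propanoyl member's reaction energy less the ethyl member's, is itself a reaction energy: that of a formal exchange, the propanoyl member's reaction run forwards and the ethyl member's run backwards. The step from the gas phase to the conductor-like model of toluene changes the reaction energy of the ethyl member by +0.7 kcal/mol and that of the propanoyl member by +0.2 kcal/mol; the difference reads -1.9 kcal/mol in the gas phase and -2.4 kcal/mol in the conductor-like model of toluene and so changes by 0.5 kcal/mol. From 190 reactions of this class 269 pairs were formed and counted: the median shift of a reaction energy is 0.6 kcal/mol in size, the median change of a difference 0.1 kcal/mol; eight in ten differences change by 0.3 kcal/mol or less; for the 104 pairs that can be ranked in the gas phase, the ranking in the conductor-like model of toluene is the same in 100, reversed in none and too close to call in 4; this pair is part of that count. If a further pair from the class is to be judged, the difference in the gas phase is kept as the estimate in the conductor-like model of toluene, with 0.3 kcal/mol either way covering eight cases out of ten; the lower member stays the lower in 100 of 104 pairs that can be ranked; the 0.1 kcal/mol of a difference compares with 0.6 kcal/mol for a reaction energy on its own: at least double; the counts compare one setting with the other and give no verdict on the continuum model. Held against that rule, this pair's difference changes by 0.5 kcal/mol, outside the rule's 0.3 kcal/mol; the propanoyl member stays the lower member, in the gas phase and in the conductor-like model of toluene.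

How often such an estimate holds was counted on some computed cases of the class; for further cases it may hold less often.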